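Read off `COC(=O)[N-:1][N+:9](C)=[CH2:5].CS[C:7]#[CH:4]>>COC(=O)[N:1]1[N:9](C)[CH2:5][C:7](SC)=[CH:4]1`, the groups at the reacting atoms are these: a methoxycarbonyl group sits on N1, a methyl group on the neighbouring N9, two hydrogens on C5, a methylthio group on C7 and one hydrogen on C4. As drawn, from left to right, this step is a 1,3-dipolar cycloaddition of an azomethine imine to an alkyne. The azomethine imine `[CH2:5]=[N+:9](C)[N-:1]C(=O)OC` is a chain of three atoms, N1, N9 and C5, with a formal negative charge on N1, a formal positive charge on N9 and a double bond between N9 and C5. The alkyne `[CH:4]#[C:7]SC` is terminal, with its triple bond between C7 and C4. Two bonds form in this step: C5-C7 and N1-C4. C5-N9 drops to a single bond, and C7-C4 drops to a double bond. The product `COC(=O)[N:1]1[CH:4]=[C:7](SC)[CH2:5][N:9]1C` has a new five-membered ring holding both nitrogens, and neither nitrogen carries a formal charge; N1 now bears C4, and C7 now bears C5 beside its methylthio group. Both barriers are electronic energies in the gas phase, counted from the separated molecules, on geometries from B3LYP-D3(BJ)/def2-SVP. 2.4 kcal/mol at B3LYP-D3(BJ)/def2-SVP, 5.8 kcal/mol at B3LYP-D3(BJ)/def2-TZVP: this step's barrier moves by +3.4 kcal/mol between the two. Computed alike, 392 steps of its class show a median move of +4.2 kcal/mol; between +3.2 kcal/mol and +5.2 kcal/mol fall eight of ten moves: this step lies inside that span. Take the barrier at B3LYP-D3(BJ)/def2-SVP of a next step computed alike and add the median of its class; the barrier at B3LYP-D3(BJ)/def2-TZVP should lie within 1.0 kcal/mol of that: eight of ten or more of the steps counted came within the allowance. This step's own barriers, 2.4 kcal/mol at B3LYP-D3(BJ)/def2-SVP and 5.8 kcal/mol at B3LYP-D3(BJ)/def2-TZVP, differ by 3.4 kcal/mol; adding the median gives 6.6 kcal/mol and leaves 0.8 kcal/mol: within the allowance. The 392 steps counted include this step.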